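Groups on the reacting atoms in `O=C(C(F)(F)F)[C:9]#[N+:1][S-:3].C/[N:4]=[CH:7]/CCC#N>>C[N:4]1[S:3][N:1]=[C:9](C(=O)C(F)(F)F)[C@@H:7]1CCC#N`: C9 carries a carbonyl group that bears the trifluoromethyl group, N1 sits between C9 and the terminal S3, N4 carries a methyl group, and C7 carries one hydrogen and a chain of two methylene units ending in the cyano group. For names, partner A is `O=C([C:9]#[N+:1][S-:3])C(F)(F)F`, which bears N1, S3 and C9, and partner B is `C/[N:4]=[CH:7]/CCC#N`, which bears N4 and C7. The step drawn here, read from left to right, is a 1,3-dipolar cycloaddition of a nitrile sulfide to an imine. This way round is computed here as a rival to the other one; whether partners of these two kinds take it in an experiment is not said here.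

Two bonds form, C9-C7 and S3-N4. The product has a five-membered ring. C9-N1 is drawn triple on the left and double on the right, and C7-N4 drops to a single bond. A note on terms: by bond order is meant the Wiberg bond order in the IAO basis, by charge the IAO charge, at B3LYP-D3(BJ)/def2-SVP.

How long are the new bonds at the saddle point, and how far has each come? The optimised structure has 2.09 Å for C9-C7 and 2.63 Å for S3-N4 at the transition state. For scale, the closed ring has C9-C7 at 1.54 Å at the product end of the path and S3-N4 at 1.76 Å. C9-C7 has made 38% of its change in bond order at the transition state, and S3-N4 has made 28% of its change in bond order. On average the two forming bonds stand at 33% of their change in bond order, and the calculation assigns a synchronicity of 0.85 at the transition state. The bonds drawn as multiple stand at a C9-N1 bond order of 1.97 at the transition state and a C7-N4 bond order of 1.59. Where does this point lie between the two ends? This is an early transition state, and the path runs in one stage.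

Does either partner hand charge to the other? The calculation has a net charge of 0.00 e on partner A at the transition state and a net charge of 0.00 e on partner B at the transition state. Inside partner A, the atom to watch is sulfur: S3 with a charge of 0.01 e at the reactant end of the path, then S3 with a charge of 0.21 e at the transition state.

How high is the climb? Convention for these notes: barriers are counted from the separated molecules; unless something else is named they are given in free energy (low modes after Grimme, 1 M), in the gas phase, at ωB97M-V/def2-TZVP//B3LYP-D3(BJ)/def2-SVP. The calculation gives a barrier of 25.7 kcal/mol in free energy (low modes after Grimme, 1 M) above the separated molecules at ωB97M-V/def2-TZVP//B3LYP-D3(BJ)/def2-SVP in the gas phase. And where does the step end? The computed step closes with a -29.6 kcal/mol reaction energy in free energy (low modes after Grimme, 1 M) between the separate, relaxed molecules of the two sides at ωB97M-V/def2-TZVP//B3LYP-D3(BJ)/def2-SVP in the gas phase.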